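Which bonds have to be made and broken in `[BH3-:7][NH3+:1].C/[N:6]=[CH:3]/C1CC1>>[BH2:7][NH2:1].C[NH:6][CH2:3]C1CC1`? H1 has to leave N1 and H7 has to leave B7, so H1-N1 and B7-H7 break. On the other side, H1-N6 and H7-C3 form, and C3-N6 drops to a single bond.

What do you have on the left of the arrow? One partner is ammonia borane. B7 and N1 are joined, each carries three hydrogens, and the drawing gives B7 a formal negative charge and N1 a formal positive one. H7 is one of the three hydrogens on B7, and H1 is one of the three on N1. The other partner is an imine. N6 carries a methyl group, C3 carries one hydrogen and a three-membered carbon ring, and the double bond joins C3 to N6. No bond of that ring changes.

And on the right? The imine has taken up both named hydrogens, the former H1 on N6 and the former H7 on C3. That makes it a secondary amine, with N6 bound to the methyl group, to C3 and to the former H1, and with C3 now a methylene carbon between N6 and the ring. Count the hydrogens on C3: one on the left, two on the right. Count those on N6: none on the left, one on the right. The boron partner gives up one hydrogen from each end, so B7 and N1 keep two hydrogens each, and neither bears a formal charge as drawn. B7-N1 is drawn as a single bond on both sides of the arrow.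

So H7 travels from B7 to C3 and H1 from N1 to N6, and both transfers belong to the same step. How high is the saddle point of that step?

No structure was relaxed in a solvent: each number there rests on single points at the gas-phase geometries and is set against the gas phase; energies are electronic, at B3LYP-D3(BJ)/def2-SVP, the barrier counted from the complex of the two partners; 0.5 kcal/mol or less counts as about the same. For this double transfer of hydrogen the calculation finds a barrier of 21.7 kcal/mol in the gas phase. Acetonitrile raises the barrier by 3.6 kcal/mol in the conductor-like model and raises it by 3.7 kcal/mol in SMD. Toluene raises the barrier by 2.0 kcal/mol in the conductor-like model and raises it by 2.2 kcal/mol in SMD. Of the two solvents in the conductor-like model, acetonitrile gives the higher barrier, by 1.6 kcal/mol. By charge is meant the IAO charge. The named atoms are B7, N1, H7 and H1 of ammonia borane and C3 and N6 of the imine: H1-N1 and B7-H7 break, H1-N6 and H7-C3 form, and C3-N6 drops to a single bond. The named atoms bear about as much charge, whatever its sign, at the transition state as at the reactant end of the path. In every 100 steps computed alike whose named atoms bear about as much charge, signs aside, at the transition state, acetonitrile in the conductor-like model lowers the barrier in 51, raises it in 16 and leaves it about the same in 33: this step belongs to the 16 with the higher barrier; in SMD acetonitrile raises this step's barrier.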